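`C[S@@+:3]([CH2:1][CH:5]=[CH2:6])[CH-:2]c1cc(F)cc(F)c1`

Which bonds change in the step drawn here, between which labelled atoms, and what sits at the reacting atoms? C2 carries one hydrogen and a phenyl ring with two fluorine atoms, each meta to C2, and it is bonded to S3. S3 also carries a methyl group and an allyl chain made up of C1, C5 and C6, attached through C1. The step as drawn is `C[S@@+:3]([CH2:1][CH:5]=[CH2:6])[CH-:2]c1cc(F)cc(F)c1>>C[S:3][C@@H:2](c1cc(F)cc(F)c1)[CH2:6][CH:5]=[CH2:1]`. As drawn, from left to right, this step is a [2,3]-sigmatropic rearrangement of an allylic sulfonium or ammonium ylide.

The molecule on the left is a sulfonium ylide: S3 bears a formal positive charge, C2 bears a formal negative charge, and S3 is drawn as a stereocentre. In its chain, C1 is a methylene group, C5 is a methine carbon and C6 is a terminal methylene carbon, double-bonded to C5. The molecule on the right is a neutral thioether with no formal charges. Its C2 is a drawn stereocentre bearing hydrogen, the fluorinated ring, a methylthio group and C6. C6 is now a methylene group joined to C5, and C1 is the terminal carbon of a vinyl group. The new bond on the product side is C6-C2, and C1-S3 is gone. C5-C1 rises to a double bond. C6-C5 drops to a single bond.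

The comparison is of electronic energies in the gas phase; by reaction energy is meant the difference between the reactant and the product, each at its lowest located minimum; the geometries come from B3LYP-D3(BJ)/def2-SVP and stay the same at both levels. From B3LYP-D3(BJ)/def2-SVP to B3LYP-D3(BJ)/def2-TZVP this step's reaction energy goes from -46.6 kcal/mol to -42.0 kcal/mol; the shift is +4.6 kcal/mol. Within the class, over 43 counted steps, the median shift is +5.6 kcal/mol and eight of ten fall between +1.6 kcal/mol and +6.2 kcal/mol; this step, one of those counted, lies inside that span. As to a further step of the class, its reaction energy at B3LYP-D3(BJ)/def2-SVP plus 5.6 kcal/mol stands for the one at B3LYP-D3(BJ)/def2-TZVP, with a margin of 4.0 kcal/mol (how far the span above reaches from its median); the margin tells how well the one level can stand in for the other in this class, not how accurate either is. This step by the rule: -46.6 kcal/mol plus 5.6 kcal/mol comes to -41.0 kcal/mol; the calculation at B3LYP-D3(BJ)/def2-TZVP has -42.0 kcal/mol, 1.0 kcal/mol away, inside the margin.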